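`CC(C)O[C:7]1=[C:10](Cl)[C:6](=[O:9])[C:4](=[O:5])[N:8]1C`

Exam question: what does exchanging the isopropoxy group on C7 for a pentafluorophenyl group do to the loss of carbon monoxide from a chlorinated five-membered ring dione?

The isopropoxy member is drawn as `CC(C)O[C:7]1=[C:10](Cl)[C:6](=[O:9])[C:4](=[O:5])[N:8]1C>>CC(C)O/[C:7]([C:10](Cl)=[C:6]=[O:9])=[N:8]\C.[C-:4]#[O+:5]`, and the pentafluorophenyl member starts from `C[N:8]1[C:4](=[O:5])[C:6](=O)[C:10](Cl)=[C:7]1c1c(F)c(F)c(F)c(F)c1F`. Both rings hold five atoms: N8, C4, C6, C10 and C7. N8 bears a methyl group, C4 carries O5 as a carbonyl, C6 is a second carbonyl carbon, C10 bears chlorine, and C7 bears the group that varies. Two bonds break, N8-C4 and C4-C6, and C4 leaves with O5 as carbon monoxide. C4-O5 rises to a triple bond, N8-C7 rises to a double bond, C10-C7 drops to a single bond and C6-C10 rises to a double bond, which leaves an imine at C7 and a ketene at C6. The varied group sits on C7, an atom that keeps all its neighbours in the step, and C7 is bonded to N8, which loses its bond to C4.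

The forecaster pictured a polarised transition state with positive character building on N8 and C7 and negative character on the ketene end. It reasoned that a group able to feed electrons into C7 should stabilise that state. The isopropoxy oxygen was thought to do this through its lone pairs. The forecaster judged the pentafluorophenyl group a poor donor that would give C7 scant help. It expected push-pull conjugation in the isopropoxy reactant to cancel only part of that advantage. The forecaster concluded that the isopropoxy member should have the lower barrier, and it guessed a size for the gap.

Barriers are counted from the reactant at its lowest located minimum; unless something else is named they are given in electronic energy, in the gas phase, at ωB97M-V/def2-TZVP//B3LYP-D3(BJ)/def2-SVP. On the order of the two members, the blind forecast that the isopropoxy member would have the lower barrier does not hold: the barrier in electronic energy above the reactant at its lowest located minimum at ωB97M-V/def2-TZVP//B3LYP-D3(BJ)/def2-SVP in the gas phase for the isopropoxy member, 47.1 kcal/mol, is higher than that for the pentafluorophenyl member, 45.6 kcal/mol. The blind forecast of 3.0 kcal/mol for the gap by which the isopropoxy member would lie below the other, both barriers taken in electronic energy above the reactant at its lowest located minimum at ωB97M-V/def2-TZVP//B3LYP-D3(BJ)/def2-SVP in the gas phase, came out 4.5 kcal/mol too large. The barrier in electronic energy above the reactant at its lowest located minimum at ωB97M-V/def2-TZVP//B3LYP-D3(BJ)/def2-SVP in the gas phase of the isopropoxy member lies 1.5 kcal/mol above that of the pentafluorophenyl member.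

Now the saddle point of each member, taken bond by bond. The bond orders are of Wiberg's kind, in the IAO basis, at B3LYP-D3(BJ)/def2-SVP. The varied group stands beside N8. The bond to ask about is N8-C4, and then C4-C6 on the far side of C4. For these two bonds, the two members are about the same in the N8-C4 distance, the C4-C6 distance, the share of its change in bond order that N8-C4 has made and the share of its change in bond order that C4-C6 has made, all at the transition state. As for the position of the saddle point on the path, the transition state is late in both members.

The step ends in `C/N=C(\OC(C)C)C(Cl)=C=O` or `C/N=C(/C(Cl)=C=O)c1c(F)c(F)c(F)c(F)c1F`, each beside `[C-]#[O+]`. For these two ends, the reaction energy in electronic energy between the separate, relaxed molecules of the two sides at ωB97M-V/def2-TZVP//B3LYP-D3(BJ)/def2-SVP in the gas phase for the isopropoxy member, 36.0 kcal/mol, is higher than that for the pentafluorophenyl member, 33.5 kcal/mol. Finally, the barrier in electronic energy above the reactant at its lowest located minimum at B3LYP-D3(BJ)/def2-SVP in the gas phase for the isopropoxy member, 50.2 kcal/mol, is higher than that for the pentafluorophenyl member, 48.2 kcal/mol.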